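The alkene `O=[N+]([O-])/[CH:5]=[CH:10]/C1CC1` has the double bond C5-C10, with a nitro group and one hydrogen on C5, and a cyclopropyl ring and one hydrogen on C10. The nitro group is drawn with a positive nitrogen and a negative oxygen. The peracid `C1CC1[C:2](=[O:3])[O:4][OH:6]` carries another cyclopropyl ring on C2. C2 bears O3 as its carbonyl oxygen and O4 by a single bond, O4 is joined to O6, and O6 ends in H6. The whole step is drawn as `O=[N+]([O-])/[CH:5]=[CH:10]/C1CC1.C1CC1[C:2](=[O:3])[O:4][OH:6]>>O=[N+]([O-])[C@@H:5]1[C@@H:10](C2CC2)[O:6]1.C1CC1[C:2]([OH:3])=[O:4]`. As drawn, from left to right, this step is an epoxidation of an alkene by a peracid (the Prilezhaev reaction).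

What stands on the product side? One molecule is `O=[N+]([O-])[C@H]1O[C@@H]1C1CC1`, an epoxide: a three-membered ring of two carbons and one oxygen, with the nitro group on one ring carbon and a cyclopropyl ring on the other. The other is `O=C(O)C1CC1`, a carboxylic acid with a cyclopropyl ring on its carboxyl carbon.

Which bonds are new? C5-O6 and C10-O6 form, both to the one atom O6. H6-O3 forms on the acid.

Which bonds are gone? O6-O4 breaks, and O6 passes from O4 to the alkene carbons. O6-H6 breaks as well, and H6 passes from O6 to O3.

What becomes of C5-C10 and the bonds at C2? C5-C10 drops to a single bond. C2-O3 drops to a single bond, and O4-C2 rises to a double bond. O3 is the hydroxyl oxygen of the acid, and O4 is its carbonyl oxygen.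

Reaction energies are differences between the separate, relaxed molecules of the two sides; the geometries come from B3LYP-D3(BJ)/def2-SVP and stay the same at both levels; all energies are electronic energies in the gas phase. This step's reaction energy is -50.3 kcal/mol at M06-2X/def2-TZVP and -47.8 kcal/mol at ωB97M-V/def2-TZVP: a shift of +2.5 kcal/mol. For this class (503 counted steps), the shift has its median at +3.1 kcal/mol; +2.5 kcal/mol to +3.8 kcal/mol holds eight of ten; this step is among those counted and lies at the lower end of that span. With a further step of this class in hand, add 3.1 kcal/mol to its reaction energy at M06-2X/def2-TZVP to estimate the one at ωB97M-V/def2-TZVP, allowing 0.7 kcal/mol, that span's farthest reach from its median; the margin is on the shift between the two levels alone, not on how accurate either level is. This step by the rule: -50.3 kcal/mol plus 3.1 kcal/mol comes to -47.2 kcal/mol; at ωB97M-V/def2-TZVP the calculation gives -47.8 kcal/mol, a gap of 0.6 kcal/mol, inside the margin.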